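`C=[CH:3][C:2](=[O:8])/[C:7](N)=[C:5](/N)O`

Four atoms carry the change, C3, C2, C7 and C5, and at the saddle point these reacting atoms form a ring of four atoms. In the reactant `C=[CH:3][C:2](=[O:8])/[C:7](N)=[C:5](/N)O` the vinyl carbon C3 is bonded to the carbonyl carbon C2, C2 is bonded to C7, and C7 is double-bonded to C5, the carbon that bears an amino group and a hydroxyl group.

What does the step do to this chain? The vinyl group moves from one end of it to the other. C5-C3 forms. C2-C3 breaks. C5-C7 drops to a single bond and C2-C7 rises to a double bond. The product `C=[CH:3][C@@:5](N)(O)[C:7](N)=[C:2]=[O:8]` holds a ketene unit made of C7, C2 and O8, and C5 now has four single bonds.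

Where do the geometries come from? The saddle point and the minima on both sides of it were optimised at B3LYP-D3(BJ)/def2-SVP in the gas phase. Each of the other levels is a single point on those structures.

How are the energies counted? Throughout, barriers are counted from the minimum at the reactant end of the path; unless something else is named they are given in electronic energy, in the gas phase, at B3LYP-D3(BJ)/def2-SVP.

How high is the barrier at the geometry's own level? The vinyl shift has a barrier of 68.5 kcal/mol in electronic energy above the minimum at the reactant end of the path at B3LYP-D3(BJ)/def2-SVP in the gas phase.

What remains when the dispersion term is left out? The single points then yield a barrier of 68.4 kcal/mol in electronic energy above the minimum at the reactant end of the path at B3LYP/def2-SVP//B3LYP-D3(BJ)/def2-SVP in the gas phase.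

What do the two levels with the triple-zeta basis set say of the same saddle point? One of them arrives at a barrier of 69.8 kcal/mol in electronic energy above the minimum at the reactant end of the path at M06-2X/def2-TZVP//B3LYP-D3(BJ)/def2-SVP in the gas phase. From the other comes a barrier of 69.0 kcal/mol in electronic energy above the minimum at the reactant end of the path at ωB97M-V/def2-TZVP//B3LYP-D3(BJ)/def2-SVP in the gas phase.

Where does the product end of the path lie? The geometry's own level has a reaction energy in electronic energy between the minima at the two ends of the path at B3LYP-D3(BJ)/def2-SVP in the gas phase that comes to 28.8 kcal/mol. Next stands a reaction energy in electronic energy between the minima at the two ends of the path at B3LYP/def2-SVP//B3LYP-D3(BJ)/def2-SVP in the gas phase that comes to 28.9 kcal/mol. The third level has a reaction energy in electronic energy between the minima at the two ends of the path at M06-2X/def2-TZVP//B3LYP-D3(BJ)/def2-SVP in the gas phase that comes to 24.1 kcal/mol, and the fourth has a reaction energy in electronic energy between the minima at the two ends of the path at ωB97M-V/def2-TZVP//B3LYP-D3(BJ)/def2-SVP in the gas phase that comes to 23.8 kcal/mol.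

How do the barriers stand against that of the geometry's own level? For the dispersion term, at B3LYP-D3(BJ)/def2-SVP, in electronic energy, the D3(BJ) dispersion term moves the barrier, counted from the minimum at the reactant end of the path, by 0.1 kcal/mol, which counts as about the same. In electronic energy in the gas phase, the change from B3LYP-D3(BJ)/def2-SVP to M06-2X/def2-TZVP//B3LYP-D3(BJ)/def2-SVP raises the barrier, counted from the minimum at the reactant end of the path, by 1.3 kcal/mol. In electronic energy in the gas phase, the change from B3LYP-D3(BJ)/def2-SVP to ωB97M-V/def2-TZVP//B3LYP-D3(BJ)/def2-SVP moves the barrier, counted from the minimum at the reactant end of the path, by 0.4 kcal/mol, which counts as about the same.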